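`C[SiH:3](C)[CH2:6][C:5](c1ccc(Br)cc1)=[O:9]`

A dimethylsilyl group sits on the methylene carbon C6 of `C[SiH:3](C)[CH2:6][C:5](c1ccc(Br)cc1)=[O:9]`, and C6 is bonded to the carbonyl carbon C5, which also bears a benzene ring with bromine para to C5. The step as drawn is `C[SiH:3](C)[CH2:6][C:5](c1ccc(Br)cc1)=[O:9]>>C[SiH:3](C)[O:9][C:5](c1ccc(Br)cc1)=[CH2:6]`. As drawn, from left to right, this step is a 1,3-shift of a silyl group from carbon to oxygen. Silicon Si3 carries two methyl groups and one hydrogen, and its fourth bond runs to C6. Besides Si3 and C5, the carbon C6 carries two hydrogens. The oxygen O9 is bonded to C5 alone, by a double bond, and it is the terminal atom of the chain Si3, C6, C5, O9. Si3 and O9 stand at the two ends of that chain, with no bond between them in the reactant. All the changes lie along this chain. Si3-O9 forms and Si3-C6 breaks. C6-C5 rises to a double bond, and C5-O9 drops to a single bond. The methyl groups and the hydrogen stay on Si3, the two hydrogens stay on C6, and the benzene ring keeps its bromine and its bond to C5. New in the product `C[SiH:3](C)[O:9][C:5](c1ccc(Br)cc1)=[CH2:6]` are the silicon-oxygen bond and the carbon-carbon double bond: O9 now bridges Si3 and C5, C6 is a terminal methylene group, and C5 bears C6, O9 and the ring. Silicon now bears O9 in place of C6. Counted from the reactant at its lowest located minimum: electronic energies, gas phase, geometries from B3LYP-D3(BJ)/def2-SVP throughout. 32.1 kcal/mol at B3LYP/def2-SVP, 33.3 kcal/mol at B3LYP-D3(BJ)/def2-SVP: this step's barrier moves by +1.2 kcal/mol between the two. Among the 83 steps of its class computed alike the median move is +1.0 kcal/mol; between +0.1 kcal/mol and +1.7 kcal/mol lie eight of ten: this step lies inside that span. What to allow for on a next step of this class computed alike: 0.9 kcal/mol around the barrier at B3LYP/def2-SVP with the class's median added, as in eight of ten or more of these steps. On this step itself 32.1 kcal/mol with the median added gives 33.1 kcal/mol, 0.2 kcal/mol from the 33.3 kcal/mol at B3LYP-D3(BJ)/def2-SVP: within that allowance; taken as it is, the barrier at B3LYP/def2-SVP misses that at B3LYP-D3(BJ)/def2-SVP by 1.2 kcal/mol; this step is one of the 83 steps counted.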